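How high is the barrier of the step `C=C(C)/[C:7](=[N:5]/[CH:3]=C)[NH:9]C>>C=C(C)[C:7]#[N:5].C=[CH:3][NH:9]C`, where does it stand among steps of its kind, and what is there to allow for on a next one? As drawn, `C=[CH:3]/[N:5]=[C:7](\[NH:9]C)C(=C)C` has an alkenyl carbon on C7, and that carbon bears a methyl group and a methylene end; N9, also on C7, carries a methyl group and a hydrogen; C3, on N5, carries a hydrogen and a methylene end. A carbon-nitrogen bond forms, two carbon-nitrogen bonds break and a carbon-nitrogen double bond becomes a triple bond: this pattern the step shares with the other members of its class, steps that start from one molecule, all from a public data set, all recomputed alike. In the steps of one class the same bonds change and the same ones share an atom; the members have at most 9 non-hydrogen atoms. The reactant is an amidine with a vinyl group on its imine nitrogen N5, and C7 is the carbon that holds both nitrogens. The products are the nitrile `C=C(C)[C:7]#[N:5]` and the enamine `C=[CH:3][NH:9]C`. N9-C7 breaks and C3-N5 breaks, N9-C3 forms, and C7-N5 rises to a triple bond. At the saddle point the reacting atoms C3, N5, C7 and N9 form a ring of four atoms. In the products, N5 is the terminal atom of the cyano group, C7 has the alkenyl carbon as its one single-bonded neighbour, and N9 bears the vinyl group beside its methyl group and hydrogen.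
Geometries from B3LYP-D3(BJ)/def2-SVP; on them electronic energies in the gas phase, barriers from the minimum at the reactant end of the path. -4.0 kcal/mol: by so much this step's barrier moves from B3LYP-D3(BJ)/def2-SVP, 77.1 kcal/mol, to ωB97M-V/def2-TZVP, 73.1 kcal/mol. The class's own record, 36 steps computed alike: a median move of -2.5 kcal/mol, eight of ten from -4.3 kcal/mol to +1.8 kcal/mol: this step lies inside that span. The class's median move, -2.5 kcal/mol, is smaller than the allowance, so it is the allowance that counts; for a next step computed alike expect the barrier at ωB97M-V/def2-TZVP within 4.3 kcal/mol of its barrier at B3LYP-D3(BJ)/def2-SVP plus the class's median: the sum lay that near in eight of ten or more of the steps counted. Left as it stands, this step's 77.1 kcal/mol at B3LYP-D3(BJ)/def2-SVP lies 4.0 kcal/mol from its barrier at ωB97M-V/def2-TZVP; once the median is added the distance is 1.5 kcal/mol (the sum: 74.6 kcal/mol): within the allowance. This step is itself among the 36 steps counted.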